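In `C/[C:9](=[CH:2]/[C:5](c1ccoc1)=[O:1])[O:7][SiH:8](C)C>>C[C:9](/[CH:2]=[C:5](/c1ccoc1)[O:1][SiH:8](C)C)=[O:7]`, the bond to be made is O1-Si8 and the bond to be broken is O7-Si8. The step drawn here, read from left to right, is a 1,5-shift of a silyl group between the two oxygens of a silyl enol ether of a 1,3-dicarbonyl compound. The reactant `C/[C:9](=[CH:2]/[C:5](=[O:1])c1ccoc1)[O:7][SiH:8](C)C` holds the atoms O7, C9, C2, C5 and O1 in an open chain, with a silicon atom, Si8, on the O7 end. The parent dicarbonyl compound has its two carbonyl carbons at C5 and C9, with C2 between them. C9 carries a methyl group, the silylated oxygen O7 and a double bond to C2. C2 bears one hydrogen and joins C9 to C5. C5 carries the carbonyl oxygen O1 and a furan ring, a five-membered ring of four carbons and one oxygen, attached through a ring carbon that has no bond to the ring oxygen. O1 is bonded to C5 alone. Si8 carries O7, one hydrogen and two methyl groups. O1-Si8 forms and O7-Si8 breaks, so the dimethylsilyl group passes from O7 to O1, and Si8 keeps its hydrogen and both methyl groups. C5-C2 rises to a double bond and C2-C9 drops to a single bond. C9-O7 rises to a double bond and O1-C5 drops to a single bond. No carbon-carbon bond forms or breaks, and the bonds of the furan ring stay as drawn. In the product `C[C:9](=[O:7])/[CH:2]=[C:5](\[O:1][SiH:8](C)C)c1ccoc1`, an isomer of the reactant, C9 is a ketone carbon with O7 as its carbonyl oxygen, and C5 bears the silylated oxygen O1 beside the furan ring and a double bond to C2. B3LYP-D3(BJ)/def2-SVP for energies, geometries and harmonic frequencies alike, an ideal gas at 298.15 K and 1 atm; in this class one molecule passes through the saddle point, and barriers count from the reactant at its lowest located minimum. Added here are the changes in zero-point energy and thermal enthalpy and the entropy term, which is minus the temperature times the change in entropy. In electronic energy 6.3 kcal/mol, in free energy 7.8 kcal/mol: this reaction's correction comes to +1.5 kcal/mol. The entropy term alone comes to +2.4 kcal/mol: a single molecule keeps its translation and nearly all its rotation on the way to the saddle point. Over 106 counted reactions of the class: a median of +1.2 kcal/mol, +0.4 kcal/mol to +2.2 kcal/mol for four in five; here it lies inside that range. For a further reaction of the class: its electronic barrier plus 1.2 kcal/mol, margin 1.0 kcal/mol: enough in at least four of five counted reactions. This reaction's own sum, 7.5 kcal/mol, misses the computed 7.8 kcal/mol by 0.3 kcal/mol: inside the margin.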